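Methyl groups, a hydroxyl group and a nitrogen-nitrogen unit sit right next to the reacting atoms in this reaction: `C[C:8](C)=[CH:1]O.C=[C:6](C)[NH:9]N>>C=[C:6](C)[C:8](C)(C)[C@H:1](O)[NH:9]N`. In this step a carbon-carbon bond forms, a carbon-nitrogen bond forms, a carbon-nitrogen bond breaks and a carbon-carbon double bond becomes a single bond; the steps of its class, steps that start from two molecules, taken from a public data set and computed anew, all share this pattern of bonds between the same elements. For the class it counts which bonds change and which of them share an atom, nothing else in the molecules; no member has more than 10 non-hydrogen atoms.

The first partner on the left is an enol: C8 carries two methyl groups and is double-bonded to C1, and C1 carries the hydroxyl group and one hydrogen. The other molecule is an alkene with nitrogen on it: C6 carries a methyl group and a methylene end, and a single bond joins it to N9. N9 carries one hydrogen and a terminal amino group, so the two nitrogens are bonded to each other. C6 and N9 are neighbours in the alkene, and C8 and C1 are neighbours in the enol, so each atom of one pair can find a partner in the other pair. The bond C6-C8 forms, linking the two carbon skeletons at the dimethyl carbon of the enol. The bond N9-C1 forms at the carbon that holds the hydroxyl group. N9-C6 breaks, and C8-C1 drops to a single bond. At the saddle point, C6, C8, C1 and N9 make up a ring of four atoms. In the product, C8 has four carbon neighbours: its two methyl groups, C1 and C6. C1 is a stereocentre as drawn, bearing the hydroxyl group, one hydrogen, C8 and N9. N9 now bears C1, and C6 bears C8 where N9 stood.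

Electronic energies in the gas phase, barriers from the separated molecules; both levels on geometries from B3LYP-D3(BJ)/def2-SVP. This step's barrier reads 59.4 kcal/mol at B3LYP-D3(BJ)/def2-SVP and 63.5 kcal/mol at ωB97M-V/def2-TZVP, a move by +4.1 kcal/mol. For that change the class's median is +3.7 kcal/mol over 217 steps computed alike; eight of ten lie between +2.1 kcal/mol and +5.5 kcal/mol; this step lies inside that span. What carries over to a next step computed alike is the barrier at B3LYP-D3(BJ)/def2-SVP plus the class's median, with an allowance of 1.8 kcal/mol, as an estimate of the barrier at ωB97M-V/def2-TZVP: eight of ten or more of the counted steps lay inside. If nothing is added, this step's barrier at B3LYP-D3(BJ)/def2-SVP is 4.1 kcal/mol off the one at ωB97M-V/def2-TZVP; the sum with the median, 63.1 kcal/mol, is 0.4 kcal/mol off, within the allowance. This step belongs to the 217 steps counted.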